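`CC[C@@H:8]1[CH:2]=[CH:7][S:4]1`

Note to self, start at the drawing: an ethyl group and one hydrogen sit on C8, the saturated ring carbon and the stereocentre, and its ring neighbours are the sulfur S4 and the alkene carbon C2: `CC[C@@H:8]1[CH:2]=[CH:7][S:4]1>>CC/[CH:8]=[CH:2]/[CH:7]=[S:4]`. As drawn, from left to right, this step is a four-electron ring opening of a 2H-thiete. The reactant is a four-membered ring of C8, C2, C7 and S4, with the double bond between C2 and C7 and with S4 held by single bonds to C7 and C8. C2 and C7 carry one hydrogen each, and S4 carries nothing else. S4-C8 breaks, and the ring is gone. C7-C2 drops to a single bond. The product is an open chain with two new double bonds. S4-C7 rises to a double bond, which leaves S4 as a terminal sulfur. C2-C8 rises to a double bond, drawn trans, so the stereocentre at C8 is gone.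

Measured from the reactant at its lowest located minimum, the two barriers share one level, B3LYP-D3(BJ)/def2-SVP, which also gave geometries and harmonic frequencies; the gas counts as ideal, 1 atm, 298.15 K; in this class one molecule passes through the saddle point. Zero-point energy, thermal enthalpy and entropy all change on the way up; the first two changes, and minus the temperature times the third, make the electronic barrier a free energy of activation. The correction of -2.4 kcal/mol carries this step's electronic barrier, 21.3 kcal/mol, to the barrier in free energy, 18.9 kcal/mol. One molecule keeps its translation and nearly all its rotation: the entropy term alone comes to -1.0 kcal/mol. Four in five corrections among 106 counted steps of this class fall between -1.9 kcal/mol and -0.5 kcal/mol; the median is -1.2 kcal/mol; the step told here lies under that range. An estimate for a further step of the class: its electronic barrier with 1.2 kcal/mol taken off, give or take 0.7 kcal/mol; at least four counted steps in five bear that out. On this step the rule predicts 20.1 kcal/mol, the calculation finds 18.9 kcal/mol, 1.2 kcal/mol away, outside the margin.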